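We put the molecule on the board: `N#Cc1cc[cH:6][c:1]([NH:8][C:3](=[O:2])[CH2:5][O:4]c2ccc(C(=O)c3cc(Cl)ccc3Br)cc2)c1F`. We start at the far end, on the benzene ring carrying chlorine and, beside its ketone attachment, bromine. The ketone carbonyl leads us to a further benzene ring. At the opposite corner of that ring, the ether oxygen O4 takes us to the methylene carbon C5, and C5 joins the amide carbon C3, which holds the carbonyl oxygen O2. Here we reach C3-N8, the bond we watch. N8 carries H8 and the ring carbon C1 of the last benzene ring. On that ring, fluorine sits on the carbon beside C1, a nitrile stands next along, and C6 on the other side bears hydrogen. The step is a rotation about the bond from carbon to nitrogen of an N-aryl amide. Start and end look alike on the board, so which group faces O2 at each end? OrbMol v2 (a neural network potential) produced the coordinates and energies. How far does N8 fold at the top, do C1-N8 and C3-C5 join in, and what does the climb cost?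

We take the shape point by point. At the outset C1 stands on the side of O2, and at the finish H8 does. The torsion O2-C3-N8-C1 moves from about 0° at the outset to -65° at the top and to about 165° at the finish, and the dihedral angle O2-C3-N8-H8 passes from about 175° through 67° at the top to about 5°. At the top both groups on N8 lean toward O2, one on each face of the carbonyl plane. C3-N8 moves from 1.37 Å through 1.45 Å at the top to 1.38 Å. The sum of the three bond angles at N8 moves from 360° through about 340° at the top to 357°. Only one of the two ways over the top was followed. C3-O2 is 1.21 Å at the outset, 1.19 Å at the top and 1.21 Å at the finish.

Now we look at the neighbours. The group joined through C1-N8 turns as well, and the departure from flat about C1-N8 is about 5° at the outset, about 25° at the top and about 55° at the finish. OrbMol v2 stands in for ωB97M-V with def2-TZVPD. C3-C5 turns as well on the way, and the torsion N8-C3-C5-O4 reads -176° at the top, against about 160° at the outset and about -75° at the finish.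

Barriers start from the starting minimum, as gas-phase electronic energy. The path demands a climb of 15.0 kcal/mol to the saddle point. One starting conformer stands behind the barrier. The second minimum sits 3.4 kcal/mol above the first. We count 11.6 kcal/mol for the reverse step.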